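`Cl[C:9]1=[CH:4]CC[CH:5]=[CH:7]1.NC(=O)[CH:3]=[CH2:8]`

Two new bonds have to be made, C4-C8 and C5-C3, and both of them join the diene `Cl[C:9]1=[CH:4]CC[CH:5]=[CH:7]1` to the alkene `NC(=O)[CH:3]=[CH2:8]`. In the diene, C4 and C5 are the outer ends of a four-carbon chain, C4, C9, C7, C5, which lies within a six-membered ring; C9 bears the chlorine. In the alkene, C8 is the methylene end and C3 carries the primary amide group. C4-C9 drops to a single bond, C7-C5 drops to a single bond, and C8-C3 drops to a single bond. C9-C7 rises to a double bond, so the product `NC(=O)[C@H:3]1[C@@H:5]2CC[C@@H:4]([C:9](Cl)=[CH:7]2)[CH2:8]1` keeps one alkene unit, with chlorine still on C9, in a bicyclic skeleton. At the transition state the reacting atoms form a ring of six atoms, the diene is s-cis, and the approach is endo. How high does this saddle point lie? And is the answer one number, or does it depend on how the energy of the same structures is evaluated? A convention comes before any value: energies are given in electronic energy at ωB97M-V/def2-TZVP//B3LYP-D3(BJ)/def2-SVP in the gas phase, unless something else is named, and a barrier is counted from the separated molecules. Under this convention the saddle point corresponds to a 17.5 kcal/mol barrier in electronic energy above the separated molecules at ωB97M-V/def2-TZVP//B3LYP-D3(BJ)/def2-SVP in the gas phase. One and the same set of structures can be evaluated in several ways. Set side by side, keeping the structures of the saddle point and of the minima on both sides as B3LYP-D3(BJ)/def2-SVP gave them, the barrier in electronic energy above the separated molecules in the gas phase is 10.2 kcal/mol at B3LYP-D3(BJ)/def2-SVP, 13.5 kcal/mol at M06-2X/6-31G(d), 16.8 kcal/mol at M06-2X/def2-TZVP, 15.3 kcal/mol at ωB97X-D/def2-SVP and 17.5 kcal/mol at ωB97M-V/def2-TZVP. What remains is to state these values as shifts, one at a time. To begin, going from B3LYP-D3(BJ)/def2-SVP to M06-2X/6-31G(d)//B3LYP-D3(BJ)/def2-SVP, in electronic energy in the gas phase, raises the barrier, counted from the separated molecules, by 3.3 kcal/mol. Next, going from B3LYP-D3(BJ)/def2-SVP to M06-2X/def2-TZVP//B3LYP-D3(BJ)/def2-SVP, in electronic energy in the gas phase, raises the barrier, counted from the separated molecules, by 6.6 kcal/mol. Finally, going from B3LYP-D3(BJ)/def2-SVP to ωB97X-D/def2-SVP//B3LYP-D3(BJ)/def2-SVP, in electronic energy in the gas phase, raises the barrier, counted from the separated molecules, by 5.1 kcal/mol.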